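`C[N@+:4](c1ccco1)([CH2:8][C:1]#[CH:7])[O-:5]>>C[N:4](c1ccco1)[O:5][CH:7]=[C:1]=[CH2:8]`

`C[N@+:4](c1ccc([N+](=O)[O-])cc1)([CH2:8][C:1]#[CH:7])[O-:5]>>C[N:4](c1ccc([N+](=O)[O-])cc1)[O:5][CH:7]=[C:1]=[CH2:8]`

As drawn, from left to right, either reaction is a [2,3] shift of propargylamine N-oxides to O-allenyl hydroxylamines.

Common to the 2-furyl member and the 4-nitrophenyl member is the reacting core. In each reactant, N4 is a positively charged nitrogen with four substituents: a methyl group, the negatively charged oxygen O5, the methylene carbon C8 and a ring group. C8 is joined by a single bond to C1, and C1 by a triple bond to the terminal carbon C7, which carries one hydrogen. In the same step, C7-O5 forms between the oxide oxygen and the alkyne end, and C8-N4 breaks. C1-C8 rises to a double bond, while C7-C1 is triple in the reactant and double in the product. The one group changed between the members is the ring group on N4. It is bonded directly to N4, an atom of the breaking bond, and N4 is also bonded to O5, an atom of the forming bond. In the 2-furyl member, this group is a five-membered furan ring with one ring oxygen, attached through the carbon next to that oxygen. In the 4-nitrophenyl member, it is a six-membered benzene ring with a nitro group on the ring carbon opposite the point of attachment. Each product is a hydroxylamine in which N4 and O5 carry no formal charge. N4 keeps the methyl group, the ring group and O5, and O5 bears an allene chain running C7, C1, C8, with C8 as a methylene end.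

A gap is called only where it is larger than 1.0 kcal/mol; the geometries come from B3LYP-D3(BJ)/def2-SVP for both kinds of energy, the harmonic frequencies from the same level; either member's barrier starts from the reactant at its lowest located minimum; the level and the medium stay the same throughout: B3LYP-D3(BJ)/def2-SVP, in the gas phase; the zero-point-corrected energy is the electronic energy plus the zero-point energy of the harmonic vibrations. The 2-furyl member's barrier stands at 10.8 kcal/mol and the 4-nitrophenyl member's at 11.9 kcal/mol in electronic energy: the 2-furyl member has the lower barrier, by 1.1 kcal/mol. In the zero-point-corrected energy the calculation gives 9.1 kcal/mol for the 2-furyl member and 10.3 kcal/mol for the 4-nitrophenyl member: the two lie 1.2 kcal/mol apart, and the 2-furyl member has the lower barrier. The change from electronic energy to the zero-point-corrected energy moves the 2-furyl member's barrier by -1.7 kcal/mol and the 4-nitrophenyl member's by -1.6 kcal/mol; taken as the 4-nitrophenyl member's barrier less the 2-furyl member's, the gap is +1.1 kcal/mol in electronic energy and +1.2 kcal/mol in the zero-point-corrected energy, a move of 0.1 kcal/mol. Taking the counted pairs of the class together, 46 pairs of 36 reactions, a single barrier moves by a median of 1.7 kcal/mol, the gap of a pair by a median of 0.1 kcal/mol, signs left aside; eight of ten gaps stay within 0.1 kcal/mol; of the 18 pairs with a called gap in electronic energy the order is the same in the zero-point-corrected energy for 16, the other way round for none and too close to call for 2; this pair is one of those counted. If a further pair of this class is in question, the gap in electronic energy carries over to the zero-point-corrected energy as it is, within 0.1 kcal/mol in eight cases of ten; a barrier by itself moves by 1.7 kcal/mol in the median, at least twice as far as a gap (0.1 kcal/mol); how true the harmonic treatment is lies outside these numbers. This pair's gap moves by 0.1 kcal/mol, within the allowance of 0.1 kcal/mol; the pair's order holds: the 2-furyl member has the lower barrier in electronic energy and in the zero-point-corrected energy.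

How often such an estimate holds was counted on some computed cases of the class; for further cases it may hold less often.

Outside that comparison, on the same geometries, the more reliable ωB97M-V/def2-TZVP gives electronic barriers of 21.1 kcal/mol for the 2-furyl member and 21.5 kcal/mol for the 4-nitrophenyl member.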